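The two reactants are `C=C=O` and `CC(=C=O)C(C)C`, and each holds a central carbon with one double bond to oxygen and another to carbon. In `O=[C:3]=[CH2:6]` that central carbon is C3, and its carbon neighbour C6 is a methylene end with two hydrogens. In `CC(C(C)C)=[C:5]=[O:4]` the central carbon is C5 and its oxygen is O4. The carbon neighbour of C5 bears a methyl group and an isopropyl group, so both of these groups stand on the atom next to C5, and neither stands on a reacting atom. The oxygen on C3 takes no part in the bond changes and stays a carbonyl oxygen.

The drawn product, `C/C(C(C)C)=[C:5]1/[CH2:6][C:3](=O)[O:4]1`, links C6 to C5 and O4 to C3. Reading the two sides against each other, C6-C5 forms and C3-O4 forms, while C6-C3 drops to a single bond and C5-O4 drops to a single bond. The carbon with the methyl and isopropyl groups stays double-bonded to C5. Each of C6 and O4 now links C3 to C5, so a ring closes. As drawn, this ring is four-membered, with three carbons and one oxygen. As drawn, from left to right, this step is a [2+2] cycloaddition of two ketenes to a 4-alkylidene beta-lactone (the diketene type).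

Two new bonds join the two molecules, and what is open can be put as questions. Where on the path does the transition state lie? How high is the barrier? Do C6-C5 and C3-O4 change together, or one after the other? And does the whole change run in a single stage?

These questions go to the calculation: the level is B3LYP-D3(BJ)/def2-SVP in the gas phase and the energies are given in electronic energy, unless something else is named; a barrier is counted from the complex of the two partners. For the changing bonds, the bond orders are of Wiberg's kind, in the IAO basis.

Following the path from the reactant end, the first landmark is the transition state. The transition state comes at 42% of the stretch of the path in which the bonds change, and judged by how far the bond changes have come, the transition state is central. The climb to it comes out as a barrier of 25.9 kcal/mol in electronic energy above the complex of the two partners at B3LYP-D3(BJ)/def2-SVP in the gas phase. Beside this value stands a barrier of 26.7 kcal/mol in electronic energy above the complex of the two partners at ωB97M-V/def2-TZVP//B3LYP-D3(BJ)/def2-SVP in the gas phase.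

Past the saddle point, attention goes to the two contacts between the molecules, C6 to C5 and C3 to O4. At 50% of the stretch of the path in which the bonds change the electronic energy at B3LYP-D3(BJ)/def2-SVP in the gas phase is 25.1 kcal/mol above the complex of the two partners, with C6-C5 at 1.59 Å (bond order 0.81), C3-O4 at 2.31 Å (0.23).

The sequence of the two bonds can now be taken up. Along the path C3-O4 lags behind C6-C5. Each bond has its own mark on the path: C6-C5 is half changed at 29% of the stretch of the path in which the bonds change, and C3-O4 is half changed at 69% of that stretch. As for the number of stages, along the path the bonds change in one stage.

The next thing to look at is C3-O4, the bond that closes the ring, with C6-C5 beside it. At 98% of the stretch of the path in which the bonds change the electronic energy at B3LYP-D3(BJ)/def2-SVP in the gas phase is 3.9 kcal/mol below the complex of the two partners, with C6-C5 at 1.51 Å (bond order 0.98), C3-O4 at 1.43 Å (0.92). At 98% of that stretch the path is not yet at its end: the energy there lies 22.3 kcal/mol above the minimum at the product end of the path. The calculation finds a reaction energy in electronic energy between the minima at the two ends of the path at B3LYP-D3(BJ)/def2-SVP in the gas phase that comes to -26.2 kcal/mol.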